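Question: in `COC(=O)[CH:7]=[N+:9]=[N-:3].C[C:2]#[C:4]c1ncco1>>COC(=O)[C@@H:7]1[N:9]=[N:3][C:2](C)=[C:4]1c1ncco1`, which bonds change, how far have they come at the transition state, and how high is the barrier?

The ring in which the bonds change has five atoms, C7, N9, N3, C2 and C4, and it closes in the product. As drawn, from left to right, this step is a 1,3-dipolar cycloaddition of a diazo compound to an alkyne. Partner A is `COC(=O)[CH:7]=[N+:9]=[N-:3]`, which bears N3, C7 and N9, and partner B is `C[C:2]#[C:4]c1ncco1`, which bears C2 and C4.

In partner A, C7 carries the ester group and one hydrogen and is bonded to N9, the middle nitrogen, which has the formal positive charge. N3 is the terminal nitrogen and has the formal negative charge. In partner B, C2 carries a methyl group, C4 carries the oxazole ring, and a triple bond joins these two carbons.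

Two bonds have to form: C7-C4 and N3-C2. C7-N9 drops to a single bond. C4-C2 is drawn triple in partner B and double in the product. N9-N3 is drawn double on both sides. No atom leaves either partner. Three questions remain open. How far has each new bond come at the saddle point? Which partner gives up charge? How high is the climb, and where does the step end?

Start with the geometry. The saddle point shows C7-C4 at 2.25 Å and N3-C2 at 2.22 Å at the transition state. Charges are IAO charges and bond orders are Wiberg bond orders in the IAO basis. For the two new bonds, the bond order of C7-C4 at the transition state, 0.29, and that of N3-C2, 0.29, are about the same. C7-C4 has made 29% of its change in bond order at the transition state, and N3-C2 has made 27% of its change in bond order. The other ring bonds in the optimised structure show a bond order of 1.27 for C7-N9, a bond order of 2.38 for C4-C2 and a bond order of 2.29 for N9-N3. This is an early transition state. Along the whole reaction coordinate, the path has a single stage.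

Now the flow of charge between the partners. In the calculation, partner A has given up 0.07 e of charge at the transition state, and partner B has taken up 0.07 e of charge at the transition state. On the atom bearing the ester group, the path starts with C7 with a charge of -0.28 e at the reactant end of the path and reaches the saddle point with C7 with a charge of -0.17 e at the transition state.

Next comes the height of the climb. What follows is electronic energy with zero-point energy at B3LYP-D3(BJ)/def2-SVP in the gas phase wherever nothing else is named, with each barrier counted from the complex of the two partners. On the geometries optimised at B3LYP-D3(BJ)/def2-SVP, the saddle point's and those of the minima on both sides, the barrier in electronic energy with zero-point energy above the complex of the two partners in the gas phase comes to 24.4 kcal/mol at B3LYP-D3(BJ)/def2-SVP, 22.8 kcal/mol at B3LYP-D3(BJ)/6-31G(d), 25.4 kcal/mol at M06-2X/6-31G(d) and 26.8 kcal/mol at ωB97X-D/def2-SVP.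

What does a continuum solvent model do to this barrier? Going from the gas phase to the SMD (solvation model based on density) continuum model of acetonitrile at B3LYP-D3(BJ)/def2-SVP, in electronic energy, moves the barrier, counted from the complex of the two partners, by 0.3 kcal/mol, which counts as about the same.

Where does the step end? The calculation finds a reaction energy of -37.1 kcal/mol in electronic energy with zero-point energy between the minima at the two ends of the path at B3LYP-D3(BJ)/def2-SVP in the gas phase.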